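The case concerns a five-membered ring, `CN(N)[c:7]1o[cH:8][cH:4][n:9]1`, in which C7 lies between the ring oxygen and N9 and carries, outside the ring, a nitrogen that bears a methyl group and an amino group. C8 is the ring carbon on the other side of the oxygen; it holds one hydrogen and is joined to C4, which also holds one hydrogen and is in turn joined to N9. In the reactant C7 and C8 share the oxygen as a common neighbour and have no bond to each other.

The product, `CN(N)[C:7]12O[CH:8]1[CH:4]=[N:9]2`, keeps every atom and every substituent in place. One new bond is drawn: C7-C8 forms. With the oxygen already bridging these two carbons, a ring of three atoms closes, made of C7, the oxygen and C8, and beside it stands a ring of four atoms made of C7, C8, C4 and N9. The two rings share the new bond. The drawing also moves the double bonds. C8-C4 drops to a single bond, C4-N9 rises to a double bond, and C7-N9 drops to a single bond. The hydrazine-type substituent on C7 is drawn the same on both sides of the arrow.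

Several things are left open by the drawings. How high does the energy stand along the way? Where on the path does the transition state lie? Do the four bond changes come in a single sweep or in separate phases? And how far has the new bond come at the two ends of the stretch in which the bonds change?

Two conventions are needed for what comes next. On the energies, energies are given in electronic energy at B3LYP-D3(BJ)/def2-SVP in the gas phase, unless something else is named, and a barrier is counted from the minimum at the reactant end of the path. On the bonding, by bond order is meant the Wiberg bond order in the IAO basis, by charge the IAO charge.

The path is taken from the reactant end, and the contact to look at is the one across the oxygen bridge. The calculation gives that 10% into the stretch of the path in which the bonds change, the electronic energy at B3LYP-D3(BJ)/def2-SVP in the gas phase stands at 82.1 kcal/mol above the minimum at the reactant end of the path; C7-C8 is 1.85 Å long (bond order 0.18).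

The next matter is the location of the top. According to the calculation, the transition state comes at 38% of the stretch of the path in which the bonds change, and judged by how far the bond changes have come, the transition state is central. For the new bond itself, C7-C8 is half changed at 41% of the stretch of the path in which the bonds change. As to the sequence of the changes, along the path the bonds change in one stage.

Toward the product end the same carbon-carbon contact is again the thing to inspect, now as an edge of both small rings. There the calculation finds that 95% into the stretch of the path in which the bonds change, the electronic energy at B3LYP-D3(BJ)/def2-SVP in the gas phase stands at 78.4 kcal/mol above the minimum at the reactant end of the path; C7-C8 is 1.52 Å long (bond order 0.85).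

What remains is the height of the step. For the path's own top the calculation gives a barrier of 86.9 kcal/mol in electronic energy above the minimum at the reactant end of the path at B3LYP-D3(BJ)/def2-SVP in the gas phase. On the same geometries the second treatment yields a barrier of 82.4 kcal/mol in electronic energy above the minimum at the reactant end of the path at ωB97M-V/def2-TZVP//B3LYP-D3(BJ)/def2-SVP in the gas phase.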